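Question: how high is the barrier for splitting `O=[C:5]1[CH2:6][CH2:9][N:7]1O` into `C=C` and `O=C=NO`, and how does that number move when the level of theory is changed?

Answer. The bonds that change lie in a ring of four atoms: C5, N7, C9 and C6. In the reactant `O=[C:5]1[N:7](O)[CH2:9][CH2:6]1` the carbonyl carbon C5 is bonded to the nitrogen N7, which carries a hydroxyl group. N7 is bonded to the methylene carbon C9, C9 to the methylene carbon C6, and C6 back to C5. The products name the changes. C6-C5 breaks and C9-N7 breaks, so the two methylene carbons leave as one fragment and the carbonyl carbon with the nitrogen as the other. C9-C6 rises to a double bond in `[CH2:6]=[CH2:9]`, and N7-C5 rises to a double bond in `O=[C:5]=[N:7]O`. At the saddle point the four reacting atoms form a ring of four atoms. The whole step is `O=[C:5]1[N:7](O)[CH2:9][CH2:6]1>>[CH2:6]=[CH2:9].O=[C:5]=[N:7]O`.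

Two bonds of the ring are given up and two are strengthened in the same step. How high is the climb to the saddle point, and where does the product end of the path lie? A convention comes before any energy: barriers are counted from the minimum at the reactant end of the path; unless something else is named they are given in electronic energy, in the gas phase, at B3LYP-D3(BJ)/def2-SVP. The saddle point and the minima on both sides were optimised at that level, and every other level is a single point on those structures.

At the level of the optimisation the calculation gives a 47.9 kcal/mol barrier in electronic energy above the minimum at the reactant end of the path at B3LYP-D3(BJ)/def2-SVP in the gas phase. For the two ends of the path it gives a reaction energy of 26.6 kcal/mol in electronic energy between the minima at the two ends of the path at B3LYP-D3(BJ)/def2-SVP in the gas phase.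

What does the same functional give once its dispersion term is left out? The calculation gives a 48.2 kcal/mol barrier in electronic energy above the minimum at the reactant end of the path at B3LYP/def2-SVP//B3LYP-D3(BJ)/def2-SVP in the gas phase, along with a reaction energy of 25.1 kcal/mol in electronic energy between the minima at the two ends of the path at B3LYP/def2-SVP//B3LYP-D3(BJ)/def2-SVP in the gas phase. For the term itself, at B3LYP-D3(BJ)/def2-SVP, in electronic energy, the D3(BJ) dispersion term moves the barrier, counted from the minimum at the reactant end of the path, by 0.3 kcal/mol, which counts as about the same.

What does the other functional, with its own basis set, give? Here the calculation gives a 49.5 kcal/mol barrier in electronic energy above the minimum at the reactant end of the path at M06-2X/def2-TZVP//B3LYP-D3(BJ)/def2-SVP in the gas phase, along with a reaction energy of 26.9 kcal/mol in electronic energy between the minima at the two ends of the path at M06-2X/def2-TZVP//B3LYP-D3(BJ)/def2-SVP in the gas phase. Against the level of the optimisation, going from B3LYP-D3(BJ)/def2-SVP to M06-2X/def2-TZVP//B3LYP-D3(BJ)/def2-SVP, in electronic energy in the gas phase, raises the barrier, counted from the minimum at the reactant end of the path, by 1.6 kcal/mol.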